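On seeing the structures, the forecaster thought of an ethynyl group that would shift from one carbon to its neighbour while a small ring closes. What has to be known before that thought can be weighed? The structures themselves come to hand at once. The reactant is `C#[C:8][C:2](=O)[C:6](O)=[CH2:9]` and the product is `C#[C:8][C@:6]1(O)[C:2](=O)[CH2:9]1`. In the reactant C8 is bonded to the carbonyl carbon C2, and C6 carries the hydroxyl group and a double bond to the methylene carbon C9. In the product C8 sits on C6, and C2, C6 and C9 make a ring of three atoms. So C2-C8 breaks, C6-C8 forms and C2-C9 forms, and the four reacting atoms make a ring of four at the saddle point.

How did the forecast run from there? The forecaster reasoned that the open reactant is stabilised by conjugation, and that the product ring with its carbonyl group would be costly to build. It reasoned that this cost and the lost conjugation should be paid largely before the saddle point, so that the transition state should look like the product. The forecaster pictured the migrating carbon as bridging comfortably between its old and its new partner, and it expected the old bond to be stretched and the new one to be of like or somewhat greater length. The forecaster thought that the hydroxyl group and the carbonyl oxygen would help the shift. It expected a barrier in the upper range for thermal rearrangements of neutral closed-shell molecules.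

Whose numbers are to be set against this, and of what kind?

The RGD1 data set reports no path followed from this saddle point at a DFT level; it assigned the saddle point to this reaction with a trained classifier. The saddle point and the energies are the set's: electronic energies at B3LYP-D3/TZVP in the gas phase, each side as the set optimised it. Ours, at B3LYP-D3(BJ)/def2-SVP on the set's geometries, are the bond orders (Wiberg, IAO basis) and the IAO charges.

Where do the three bonds stand at the saddle point? The calculation gives 1.68 Å for C2-C9 and 1.87 Å for C6-C8 and 1.59 Å for C2-C8 at the transition state. What do the bond orders add for the migrating carbon? They give a C2-C8 bond order of 0.71 and a C6-C8 bond order of 0.40. And the ring closure? The calculation gives a C2-C9 bond order of 0.69, and beside it a C6-C9 bond order of 1.07. On the two forming bonds: at the transition state, C6-C8 is less advanced than C2-C9. How much of each change is made in this one picture? On the shares: C2-C9 has made 70% of its change in bond order at the transition state, and C6-C8 has made 38% of its change in bond order. For the breaking bond, C2-C8 has made 33% of its change in bond order. Over all three, on average the three forming and breaking bonds stand at 47% of their change in bond order. The calculation also gives a synchronicity of 0.76 at the transition state.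

How is the charge spread over the four atoms? On the carbonyl carbon and the migrating carbon the calculation puts a charge of 0.31 e on C2 at the transition state and a charge of -0.08 e on C8. On the other two atoms it puts a charge of 0.27 e on C6 and a charge of -0.32 e on C9.

How high is the climb? The calculation gives a barrier of 89.7 kcal/mol above the reactant. Where does the product stand? The calculation gives a reaction energy of 26.9 kcal/mol. For the way back it gives a reverse barrier of 62.7 kcal/mol above the product.

Now the verdicts, item by item. On the new bond to the migrating carbon: the blind forecast of 2.05 Å for C6-C8 at the transition state was 0.18 Å too long. On the old bond: the forecast of 1.95 Å for C2-C8 was 0.36 Å too long. On the look of the saddle point: the blind forecast that the transition state would be late does not hold: this is a central transition state. On the height: the blind forecast of 47.0 kcal/mol for the barrier was 42.7 kcal/mol too low.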